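`C/[N:7]=[C:5](C)/[C:8](N)=[C:3](/C)N`

Let us draw the ring of reacting atoms on the board: at the saddle point it holds four atoms, N7, C5, C8 and C3, and the reaction they belong to is `C/[N:7]=[C:5](C)/[C:8](N)=[C:3](/C)N>>C[N:7]1[C:5](C)=[C:8](N)[C@:3]1(C)N`.

We read along the open chain of the reactant. N7 carries a methyl group and is double-bonded to C5. C5 carries a methyl group and is joined to C8. C8 carries an amino group and is double-bonded to C3, and C3 carries a methyl group and an amino group. In the product, C3-N7 forms, and that new bond closes a ring of four atoms. C8-C3 drops to a single bond, C8-C5 rises to a double bond, and C5-N7 drops to a single bond.

We have the saddle point and the minima on both sides as optimised at B3LYP-D3(BJ)/def2-SVP in the gas phase, and every other level on our board is a single point on those geometries. How high does the saddle point stand above the open chain? How far does that number differ from level to level, and what becomes of the energy of the product?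

Barriers are counted from the minimum at the reactant end of the path; unless something else is named they are given in electronic energy, in the gas phase, at B3LYP-D3(BJ)/def2-SVP.

For the level at which the geometries were found, the calculation gives a barrier in electronic energy above the minimum at the reactant end of the path at B3LYP-D3(BJ)/def2-SVP in the gas phase that comes to 44.2 kcal/mol. The step as drawn carries a reaction energy in electronic energy between the minima at the two ends of the path at B3LYP-D3(BJ)/def2-SVP in the gas phase that comes to 22.6 kcal/mol.

Now we set the dispersion term aside, and that leaves B3LYP/def2-SVP as the next name on the board. This single point delivers a barrier in electronic energy above the minimum at the reactant end of the path at B3LYP/def2-SVP//B3LYP-D3(BJ)/def2-SVP in the gas phase that comes to 44.5 kcal/mol. For the product we write down a reaction energy in electronic energy between the minima at the two ends of the path at B3LYP/def2-SVP//B3LYP-D3(BJ)/def2-SVP in the gas phase that comes to 22.6 kcal/mol. What does the dispersion term do to the barrier? At B3LYP-D3(BJ)/def2-SVP, in electronic energy, the D3(BJ) dispersion term moves the barrier, counted from the minimum at the reactant end of the path, by 0.3 kcal/mol, which counts as about the same.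

One last level remains on the board, again as single points on those geometries. What do we write beside it? For the saddle point the calculation has a barrier in electronic energy above the minimum at the reactant end of the path at M06-2X/def2-TZVP//B3LYP-D3(BJ)/def2-SVP in the gas phase that comes to 45.3 kcal/mol. For the product we note a reaction energy in electronic energy between the minima at the two ends of the path at M06-2X/def2-TZVP//B3LYP-D3(BJ)/def2-SVP in the gas phase that comes to 17.6 kcal/mol. Going from B3LYP-D3(BJ)/def2-SVP to M06-2X/def2-TZVP//B3LYP-D3(BJ)/def2-SVP, in electronic energy in the gas phase, raises the barrier, counted from the minimum at the reactant end of the path, by 1.1 kcal/mol.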